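`C=CC[N:4]=[N+:9]=[N-:5].C[C:1](C(=O)C(F)(F)F)=[CH2:6]>>C=CC[N:4]1[N:9]=[N:5][CH2:6][C@:1]1(C)C(=O)C(F)(F)F`

`C=C[N:4]=[N+:9]=[N-:5].C[C:1](C(=O)C(F)(F)F)=[CH2:6]>>C=C[N:4]1[N:9]=[N:5][CH2:6][C@:1]1(C)C(=O)C(F)(F)F`

As drawn, from left to right, either reaction is a 1,3-dipolar cycloaddition of an azide to an alkene.

The single change between the two structures is the group on N4: the allyl member carries an allyl group there, and the vinyl member carries a vinyl group. In the allyl group a methylene carbon stands between N4 and the carbon-carbon double bond. In the vinyl group one carbon of that double bond sits directly on N4. Either way, the group sits on an atom that gains a bond, and its own double bond passes into the product untouched.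

Each azide is a chain of three nitrogens: N4 carries the group, N9 in the middle has the formal plus charge, and N5 at the free end has the formal minus charge. The partner is the same alkene in both members. Its double bond joins C1 and C6. C6 is a bare methylene end, while C1 carries a methyl group and a trifluoroacetyl group, a ketone with a trifluoromethyl group on its carbonyl carbon.

Two new bonds form, N4-C1 and N5-C6, and no bond breaks as drawn. C1-C6 drops to a single bond, and so does N4-N9. Each product is a triazoline, a five-membered ring of three nitrogens and two carbons, with a nitrogen-nitrogen double bond in the ring. The methyl and trifluoroacetyl groups stay on ring carbon C1, and the allyl or vinyl group stays on ring nitrogen N4.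

No lower barrier is named where the two lie within 1.0 kcal/mol; a barrier means, for both members, the height above the separated molecules; the numbers compared are electronic energies at B3LYP-D3(BJ)/def2-SVP; each structure is the one optimised in the gas phase, and the solvent model is laid on it by a single point.

The barriers in the gas phase are 8.7 kcal/mol for the allyl member and 10.8 kcal/mol for the vinyl member; between the two lies a gap of 2.1 kcal/mol, the allyl member being the lower.

In a conductor-like polarizable continuum model of toluene, the allyl member has a barrier of 9.8 kcal/mol and the vinyl member one of 11.6 kcal/mol, a gap of 1.8 kcal/mol with the allyl member as the lower.

From the gas phase to the conductor-like model of toluene the allyl member's barrier moves by +1.1 kcal/mol and the vinyl member's by +0.8 kcal/mol; with its sign, as the vinyl member's barrier less the allyl member's, the gap reads +2.1 kcal/mol and then +1.8 kcal/mol: a move of 0.3 kcal/mol.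

With 490 pairs of 505 reactions of this class counted, by size, the median move is 0.8 kcal/mol for a barrier and 0.3 kcal/mol for a gap, and eight gaps of ten move by 0.6 kcal/mol or less; counted over the 278 pairs whose gap is called in the gas phase: the same order in the conductor-like model of toluene in 253, the other order in none, too close to call in 25; this pair is among those counted.

When a further pair of the class is taken up, what the gap is in the gas phase serves as the estimate in the conductor-like model of toluene, and 0.6 kcal/mol is what eight of ten keep within; a single barrier is another matter: its median move, 0.8 kcal/mol, is at least twice the gap's, 0.3 kcal/mol; these numbers leave aside how near the continuum model comes to the truth.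

The gap of this pair moves by 0.3 kcal/mol, which lies within the 0.6 kcal/mol of eight in ten; and the order stands: the lower barrier is the allyl member's in the gas phase and in the conductor-like model of toluene.

How often such an estimate holds was counted on some computed cases of the class; for further cases it may hold less often.

On the same geometries the more reliable ωB97M-V/def2-TZVP gives gas-phase barriers of 16.7 kcal/mol for the allyl member and 18.0 kcal/mol for the vinyl member.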